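In `Fc1ccc([C:9]#[N+:1][CH2-:6])cc1.FC(F)(F)[C:7]#[CH:5]>>Fc1ccc([C:9]2=[N:1][CH2:6][C:7](C(F)(F)F)=[CH:5]2)cc1`, the groups at the reacting atoms can be read straight off the drawing: C9 carries a fluorophenyl ring with its fluorine para to C9, C7 carries a trifluoromethyl group, C5 carries one hydrogen, and C6 carries two hydrogens.

The step drawn here, read from left to right, is a 1,3-dipolar cycloaddition of a nitrile ylide to an alkyne.

The nitrile ylide `[CH2-:6][N+:1]#[C:9]c1ccc(F)cc1` is an open chain of C9, N1 and C6. C9 is drawn with a triple bond to N1, N1 has the formal plus charge, and C6, a methylene end, has the formal minus charge. The alkyne `[CH:5]#[C:7]C(F)(F)F` is a terminal alkyne, with C5-C7 as its triple bond. The product `Fc1ccc(C2=NCC(C(F)(F)F)=C2)cc1` is a single neutral molecule with a five-membered ring that holds one nitrogen.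

Two bonds are new on the product side. C9-C5 forms between the ylide carbon with the fluorophenyl ring and the alkyne carbon with the hydrogen. C6-C7 closes the ring, joining the methylene end to the alkyne carbon with the trifluoromethyl group.

No bond is gone outright. C5-C7 is drawn triple in the alkyne and double in the ring. The carbon-nitrogen bond at C9 is likewise drawn triple in the ylide and double in the ring, and the formal charges of the ylide have no counterpart in the product.

The geometries come from B3LYP-D3(BJ)/def2-SVP and stay the same at both levels; by reaction energy is meant the difference between the separate, relaxed molecules of the two sides; the energies are electronic, in the gas phase.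

The reaction energy of this step is -100.7 kcal/mol at B3LYP-D3(BJ)/def2-SVP, -103.3 kcal/mol at ωB97M-V/def2-TZVP: a shift of -2.6 kcal/mol.

Among the 296 steps counted for this class, the shift has a median of -2.9 kcal/mol, eight of ten from -4.5 kcal/mol to -2.2 kcal/mol; this step is among those counted and lies inside that span.

For a further step of this class, its reaction energy at B3LYP-D3(BJ)/def2-SVP less 2.9 kcal/mol stands for the one at ωB97M-V/def2-TZVP; the margin is 1.6 kcal/mol, as far as that span reaches from the median; it is the shift's spread that the margin measures: how near either level comes to the true value is another matter.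

For this step the rule yields -100.7 kcal/mol less 2.9 kcal/mol, that is -103.6 kcal/mol; the value computed at ωB97M-V/def2-TZVP is -103.3 kcal/mol, 0.3 kcal/mol away, inside the margin.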